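How far does the barrier of this step depend on the calculation behind it, and what do I allow for on a next step of its kind?

Let us start with the groups at the two reacting carbons in `CCO[CH2:7][C:5][Cl:2]>>CCO/[CH:7]=[CH:5]/[Cl:2]`: C5 carries the chlorine Cl2, and its neighbour C7 carries the ethoxy group through the oxygen, along with two hydrogens, one of them named H7. As drawn, from left to right, this step is a 1,2-shift of hydrogen in a singlet carbene.

Now take the reactant slowly. An ethyl group is joined through the oxygen to C7, a methylene carbon with four single bonds: to the oxygen, to C5 and to its two hydrogens. C5 is the carbene carbon. It has two neighbours, C7 and Cl2, and it bears no hydrogen. The molecule is neutral and open-chain, with no formal charge drawn on any atom and no ring anywhere in it.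

So the oxygen sits on C7, the carbon that gives up a hydrogen, and the chlorine sits on C5, the carbon that receives one. The ethyl group and the oxygen keep all their bonds from left to right, and Cl2 stays on C5.

Three changes can be read off the drawing. The H7-C7 bond breaks. The new H7-C5 bond forms, and H7 is the atom that these two bonds share. C7-C5 rises to a double bond. In the product `CCO/[CH:7]=[CH:5]/[Cl:2]`, C7 bears the ethoxy oxygen and one hydrogen, C5 bears Cl2 and the former H7, and the ethoxy group and Cl2 are drawn trans across the double bond.

Both barriers are electronic energies in the gas phase, counted from the reactant at its lowest located minimum, on geometries from B3LYP-D3(BJ)/def2-SVP. +1.0 kcal/mol: by so much this step's barrier moves from B3LYP-D3(BJ)/def2-SVP, 5.7 kcal/mol, to B3LYP-D3(BJ)/def2-TZVP, 6.7 kcal/mol. Over 117 steps of the class, computed alike, that change has a median of +1.0 kcal/mol; its middle eight tenths run from +0.3 kcal/mol to +1.8 kcal/mol: this step lies inside that span. In eight of ten or more of these steps the class's median, added to the barrier at B3LYP-D3(BJ)/def2-SVP, gave the barrier at B3LYP-D3(BJ)/def2-TZVP to within 0.8 kcal/mol: on a next step of the class computed alike allow for that much. For this step too the sum came within the allowance: 6.7 kcal/mol, 0.0 kcal/mol from its barrier at B3LYP-D3(BJ)/def2-TZVP; with nothing added the two barriers lie 1.0 kcal/mol apart; this step is one of the 117 steps counted.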